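Which groups sit on the reacting atoms of `COC[C:3]1=[CH:4][C@@H:7](C)[O:2]1`, and what stands on the right of the arrow in `COC[C:3](/[CH:4]=[CH:7]/C)=[O:2]`?

C3 carries a methoxymethyl group: a methylene joined to an ether oxygen, which bears a methyl group. C4 carries one hydrogen. C7 carries a methyl group and one hydrogen, and it is the one stereocentre of the molecule on the left. O2 carries nothing beyond its two bonds to C3 and C7.

As drawn, from left to right, this step is a four-electron ring opening of a 2H-oxete.

What is the ring made of? O2, C3, C4 and C7 make up a four-membered ring of one oxygen and three carbons. Its one double bond is C3-C4. The other three ring bonds, O2-C3, O2-C7 and C4-C7, are drawn single.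

Which bonds change, and how? O2-C7 breaks, and the ring opens; this is the one bond that is lost. O2-C3 rises to a double bond. C4-C7 rises to a double bond. C3-C4 drops to a single bond.

Which atoms stand outside these changes? The methoxymethyl group stays on C3 as drawn, with its methylene and its ether oxygen untouched. The methyl group stays on C7. Each hydrogen stays on its carbon.

What is new in the product? It is an open chain, a ketone at C3, with a double bond drawn trans between C4 and C7. The stereocentre at C7 is gone.

Both barriers count from the reactant at its lowest located minimum, at B3LYP-D3(BJ)/def2-SVP in the gas phase, with geometries and harmonic frequencies of that level; in this class one molecule passes through the saddle point. Added here is the change in zero-point energy, the energy that a molecule's vibrations keep even at absolute zero. A correction of -2.0 kcal/mol leads from 22.0 kcal/mol in electronic energy to 20.0 kcal/mol with zero-point energy. Four in five of 212 counted reactions of the class show a correction from -2.0 kcal/mol to -1.3 kcal/mol, median -1.8 kcal/mol. A margin of 0.5 kcal/mol around the electronic barrier less 1.8 kcal/mol took in at least four in five of these reactions: keep it for a further reaction. What the median correction gives here, 20.2 kcal/mol, misses the computed 20.0 kcal/mol by 0.2 kcal/mol: inside the margin.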